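Two reactions stand side by side, the 4-fluorophenyl member `[BH3-:6][NH3+:7].Fc1ccc([C:4](C2CC2)=[O:5])cc1>>[BH2:6][NH2:7].Fc1ccc([C@H:4](C2CC2)[OH:5])cc1` and the 2-chlorophenyl member `[BH3-:6][NH3+:7].Clc1ccccc1[C:4](C1CC1)=[O:5]>>[BH2:6][NH2:7].Clc1ccccc1[C@@H:4](C1CC1)[OH:5]`. The pair shown is made of two reactions of a single class: from left to right as drawn, a transfer of two hydrogens from an amine borane to a carbonyl group each time. One group separates them: the aryl group on C4, which is 4-fluorophenyl in the 4-fluorophenyl member and 2-chlorophenyl in the 2-chlorophenyl member. On the left-hand side of each reaction stand two molecules: the amine borane, with B6 carrying a formal negative charge and N7 a formal positive one, and a ketone whose carbonyl carbon C4 is double-bonded to O5 and carries the aryl group and a cyclopropyl ring. On the right-hand side stand the uncharged molecule of B6 and N7, with two hydrogens on each of these atoms, and the alcohol. The right-hand side has two bonds that the left-hand side lacks, H6-C4 and H7-O5. Gone are B6-H6 and H7-N7, and C4-O5 drops to a single bond. The changed group is bonded directly to C4, an atom whose bonds change, on both sides of the reaction. Its halogen stands further off: the fluorine on the ring carbon opposite the one bonded to C4, the chlorine on the ring carbon next to that one. Either member's reaction energy is a difference between the separate, relaxed molecules of the two sides: right-hand side less left-hand side; the structures of reactants and products were optimised once, at B3LYP-D3(BJ)/def2-SVP, and both levels use them; only the level changes; the reaction energies stay electronic and in the gas phase; reaction energies are ranked with their signs, the more negative being the lower, and not ranked at 1.0 kcal/mol or less apart. Taken at B3LYP-D3(BJ)/def2-SVP, the reaction energy is -12.7 kcal/mol in the 4-fluorophenyl member's case and -17.3 kcal/mol in the 2-chlorophenyl member's; the two differ by 4.6 kcal/mol, with the 2-chlorophenyl member the lower. At B3LYP-D3(BJ)/def2-TZVP the reaction energy of the 4-fluorophenyl member is -13.3 kcal/mol and that of the 2-chlorophenyl member -17.1 kcal/mol; the 2-chlorophenyl member's reaction energy is the lower of the two, by 3.8 kcal/mol. Run the 2-chlorophenyl member's reaction forwards and the 4-fluorophenyl member's backwards, on paper: the energy of that exchange is the 2-chlorophenyl member's reaction energy less the 4-fluorophenyl member's. The 4-fluorophenyl member's reaction energy shifts by -0.6 kcal/mol between B3LYP-D3(BJ)/def2-SVP and B3LYP-D3(BJ)/def2-TZVP; the 2-chlorophenyl member's shifts by +0.2 kcal/mol: the difference goes from -4.6 kcal/mol to -3.8 kcal/mol, a change of 0.8 kcal/mol. The count for this class covers 271 pairs built from 249 reactions: this change of level shifts a reaction energy by 0.5 kcal/mol and the difference within a pair by 0.4 kcal/mol, median sizes; in eight pairs out of ten the difference changes by at most 1.0 kcal/mol; a lower member can be named at B3LYP-D3(BJ)/def2-SVP in 198 pairs: at B3LYP-D3(BJ)/def2-TZVP the same member is lower in 187, the other in none, and the call is too close in 11; this pair is part of that count. Given a further pair from this class, take the difference at B3LYP-D3(BJ)/def2-TZVP to be its value at B3LYP-D3(BJ)/def2-SVP: within 1.0 kcal/mol of that value eight times out of ten; of the 198 ranked pairs the ranking survives in 187; single reaction energies are shifted more, but less than twice as much: 0.5 kcal/mol against 0.4 kcal/mol in the median; whether either level is right in itself, these counts do not say. The rule, applied to this pair, misses by 0.8 kcal/mol, within the 1.0 kcal/mol allowed; the 2-chlorophenyl member stays the lower member, at B3LYP-D3(BJ)/def2-SVP and at B3LYP-D3(BJ)/def2-TZVP.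

How often such an estimate holds was counted on some computed cases of the class; for further cases it may hold less often.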